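Look at the carbon that carries the negative charge, and at what stands around it in this reaction: `C[Si](C)(C)[C-:2]([CH:5]=[CH2:3])[N+:8](C)=[CH2:6]>>C[Si](C)(C)[C:2]1=[CH:5][CH2:3][CH2:6][N:8]1C`. As drawn, from left to right, this step is a 1,5-electrocyclisation of a C-vinyl azomethine ylide. What do you find on C2 in the reactant? Three neighbours: a trimethylsilyl group, bound through its silicon; the vinyl carbon C5; and the nitrogen N8. C5 bears one hydrogen and is double-bonded to C3, a methylene end with two hydrogens. And N8? It carries the positive charge, a methyl group, and a double bond to C6, a second methylene end. Follow the atoms along and you get an open chain of five: C3, C5, C2, N8, C6. Which groups sit on the two ends of that chain? Nothing beyond their hydrogens: the silyl group stands on the middle carbon, and the methyl group stands on the nitrogen next to it.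

Which bonds change? Set the two drawings side by side and read them off. The new bond C3-C6 forms between the two methylene ends. C5-C3 drops to a single bond. N8-C6 drops to a single bond as well. C2-C5 rises to a double bond.

What is new in the product? A ring of five atoms containing the nitrogen, with a carbon-carbon double bond inside it. C2 now bears the silyl group and stands in that double bond, N8 keeps its methyl group, and neither atom carries a formal charge.

Gas phase, electronic energies, barriers from the reactant at its lowest located minimum; the geometries come from B3LYP-D3(BJ)/def2-SVP. 10.1 kcal/mol at M06-2X/def2-TZVP, 8.5 kcal/mol at ωB97M-V/def2-TZVP: this step's barrier moves by -1.6 kcal/mol between the two. Its class, 93 steps computed alike, has a median of -1.6 kcal/mol for that change, with eight of ten from -2.4 kcal/mol to -1.4 kcal/mol: this step lies inside that span. A next step of this class computed alike: its barrier at M06-2X/def2-TZVP plus the class's median, give or take 0.8 kcal/mol, is what to expect at ωB97M-V/def2-TZVP: it held in eight of ten or more of these steps. For this step the sum is 8.5 kcal/mol and the barrier at ωB97M-V/def2-TZVP 8.5 kcal/mol: 0.0 kcal/mol apart, within the allowance; with nothing added the two barriers lie 1.6 kcal/mol apart; this step is one of the 93 steps counted.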